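`Fc1c(F)c(F)c(/[N:5]=[CH:3]/[CH:1]=[N+:4]=[N-:8])c(F)c1F`

Start with the groups. The pentafluorophenyl ring sits directly on N5, the imine nitrogen, and carries fluorine on all five of its other carbons, so two fluorines flank the carbon that bears N5. N5 is double-bonded to C3. C3 carries one hydrogen and is joined by a single bond to C1, and C1 carries one hydrogen and the diazo group, N4 and N8.

The step as drawn, labels included: `Fc1c(F)c(F)c(/[N:5]=[CH:3]/[CH:1]=[N+:4]=[N-:8])c(F)c1F>>Fc1c(F)c(F)c(-[n:5]2[n:8][n:4][cH:1][cH:3]2)c(F)c1F`.

One molecule on the left, one on the right, and every atom stays: no nitrogen leaves, so the diazo group ends up inside the product. Reading along the reactant gives the chain N5, C3, C1, N4, N8, with the nitrogen bearing the aryl ring at one end and the terminal diazo nitrogen at the other. The formal charges are plus on N4 and minus on N8, and the product as drawn has none.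

What has to happen is that the two ends of the chain join: N5-N8 forms. One bond forms and none breaks. N8 starts with one neighbour, N4, and ends with two, N4 and N5. N5 starts with two neighbours, the aryl carbon and C3, and ends with three. C3-C1 rises to a double bond and N5-C3 and C1-N4 drop to single bonds, while C1 and C3 each keep their hydrogen.

The product is a triazole, a five-membered ring of three nitrogens in a row and two carbons, with the pentafluorophenyl ring on one of the nitrogens. Going round it gives N5, N8, N4, C1, C3 and back to N5.

How high is the barrier to that closure?

Each number in a solvent rests on single points at the gas-phase geometries, in electronic energy at B3LYP-D3(BJ)/def2-SVP, and is set against the gas phase; the barrier is counted from the minimum at the reactant end of the path; up to 0.5 kcal/mol counts as about the same. For the joining of N5 and N8 the calculation gives a barrier of 7.4 kcal/mol in the gas phase. In acetonitrile the conductor-like model raises the barrier by 1.4 kcal/mol and SMD raises it by 0.5 kcal/mol: the second counts as about the same as in the gas phase. In toluene the conductor-like model raises the barrier by 0.8 kcal/mol and SMD lowers it by 0.2 kcal/mol: the second counts as about the same as in the gas phase. Acetonitrile leaves the barrier 0.6 kcal/mol above where toluene leaves it, both in the conductor-like model. By charge is meant the IAO charge. The labelled atoms are the five chain atoms N5, C3, C1, N4 and N8 as drawn: at them N5-N8 forms, C3-C1 rises to a double bond, N5-C3 and C1-N4 drop to single bonds, and N4-N8 changes in bond order. At the transition state the labelled atoms bear 0.29 e less charge, signs aside, than at the reactant end of the path. Of every 100 steps computed alike whose labelled atoms bear over 0.10 e less charge, signs aside, at the transition state, acetonitrile in the conductor-like model lowers the barrier in 31, leaves it about the same in 36 and raises it in 33: this step is one of the 33 with the higher barrier; in SMD acetonitrile leaves this step's barrier about the same.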